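Which bonds have to be made and broken in `C[S@:1](=[O:3])[CH2:4][CH2:9]C(F)(F)C(F)(F)F>>C[S:1][OH:3].FC(F)(F)C(F)(F)[CH:9]=[CH2:4]`?

As drawn, from left to right, this step is a sulfoxide syn elimination.

The bond to make is H9-O3, and the bonds to break are H9-C9 and C4-S1: H9 passes from C9 to O3, and S1 parts from C4. Take the reactant atom by atom. It is a sulfoxide in which S1 carries a methyl group, the oxygen O3 and the methylene carbon C4, and the drawing fixes the configuration at S1. C4 is joined to C9, another methylene carbon, which bears H9, one further hydrogen and a pentafluoroethyl group. Two molecules result. One is a sulfenic acid, in which the methyl group and O3 are the two partners of S1 and the former H9 is bound to O3; the sulfur-oxygen link, drawn double in the sulfoxide, is drawn single here, and S1 is no longer a stereocentre. The other is an alkene: C9-C4 rises to a double bond, with C4 as the terminal methylene end and C9 bearing one hydrogen and the pentafluoroethyl group.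

One level serves throughout, B3LYP-D3(BJ)/def2-SVP, and the energies are electronic; the zero of every barrier is the reactant at its lowest located minimum; every structure stays as optimised in the gas phase; a solvent model changes the energy alone. This step's barrier is 21.8 kcal/mol in the gas phase and 24.0 kcal/mol in a conductor-like polarizable continuum model of acetonitrile; that makes a shift of +2.2 kcal/mol. In the class as counted, 106 steps, a median shift of +2.0 kcal/mol is found, and a span of +0.8 kcal/mol to +3.0 kcal/mol for eight of ten; this step belongs to those counted and lies within that span. As for a further step of this class, the class's rule gives that step's barrier in the conductor-like model of acetonitrile as the one in the gas phase plus 2.0 kcal/mol, plus or minus 1.2 kcal/mol (so far does the span reach from its median); the margin tells how well the one medium's barrier can stand in for the other's, nothing on the continuum model's accuracy; the margin of this class is larger than half of its median shift (1.2 kcal/mol against 2.0 kcal/mol): in eight of ten counted steps the barrier shifts the same way, by +0.8 kcal/mol at one end and +3.0 kcal/mol at the other. With this step's own numbers the rule reads 21.8 kcal/mol plus 2.0 kcal/mol, or 23.8 kcal/mol; computed in the conductor-like model of acetonitrile, the barrier is 24.0 kcal/mol; the gap, 0.2 kcal/mol, lies inside the margin; without the 2.0 kcal/mol of the rule the gap is 2.2 kcal/mol. The def2-SVP basis is too small for the bonds of oxidised sulfur. With the geometries unchanged, a better level, ωB97M-V/def2-TZVP, gives this step a gas-phase barrier of 32.7 kcal/mol.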